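`Clc1cccc(-[c:2]2[n:5][n:8][n:7](-c3ccccc3)[n:6]2)c1`

On the drawn structures, C2 carries an aryl ring with chlorine at a meta position, and N7 carries an unsubstituted phenyl group: `Clc1cccc(-[c:2]2[n:5][n:8][n:7](-c3ccccc3)[n:6]2)c1>>Clc1cccc([C:2]#[N+:6][N-:7]c2ccccc2)c1.[N:5]#[N:8]`. As drawn, from left to right, this step is a loss of dinitrogen from a 2,5-disubstituted tetrazole to a nitrile imine.

The reactant is a tetrazole, a five-membered ring of one carbon and four nitrogens, and none of its ring atoms bears a hydrogen. Going round the ring, C2 is bonded to N5, N5 to N8, N8 to N7, N7 to N6, and N6 back to C2. C2 and N7 are the two substituted ring atoms. They are not neighbours: N6 stands between them on one side, N5 and N8 on the other. The chlorine and both aryl rings take no part in the bond changes as drawn.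

Two bonds of the ring break: C2-N5 and N7-N8. These are the two ring bonds that hold the N5 and N8 pair to the rest of the ring. That pair departs as the second product, dinitrogen, `[N:5]#[N:8]`, with N5-N8 drawn as a triple bond. One molecule thus gives two. The other product, `Clc1cccc([C:2]#[N+:6][N-:7]c2ccccc2)c1`, has no ring left from the tetrazole: C2, N6 and N7 now form an open chain. C2-N6 is drawn as a triple bond, N6 bears a formal positive charge, and N7 bears a formal negative charge next to its phenyl group. The two formal charges cancel, and this product is neutral overall.

On geometries from B3LYP-D3(BJ)/def2-SVP throughout: electronic energies in the gas phase, with barriers from the reactant at its lowest located minimum. At M06-2X/def2-TZVP this step's barrier is 46.1 kcal/mol, at ωB97M-V/def2-TZVP 47.9 kcal/mol: a move by +1.8 kcal/mol. The class's own record, 125 steps computed alike: a median move of +1.2 kcal/mol, eight of ten from +0.7 kcal/mol to +1.9 kcal/mol: this step lies inside that span. A next step of this class computed alike: its barrier at M06-2X/def2-TZVP plus the class's median, give or take 0.7 kcal/mol, is what to expect at ωB97M-V/def2-TZVP: it held in eight of ten or more of these steps. On this step itself 46.1 kcal/mol with the median added gives 47.3 kcal/mol, 0.6 kcal/mol from the 47.9 kcal/mol at ωB97M-V/def2-TZVP: within that allowance.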